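Which bonds have to be made and which broken in `COC(=O)[N-:6]/[N+:9](C)=[N:1]/C.C[C:4]#[C:8]C>>COC(=O)[N:6]1[N:9](C)[N:1](C)[C:4](C)=[C:8]1C`, going by the labels N1, N6, N9, C4 and C8?

As drawn, from left to right, this step is a 1,3-dipolar cycloaddition of an azimine to an alkyne.

What does the azimine bring to the step? Its reacting part is an open chain of three nitrogen atoms: N6, N9 and N1. N6, at one end of the chain, bears the formal negative charge and a methoxycarbonyl group. N9, the middle atom, bears the formal positive charge and a methyl group. N1, at the other end, bears a methyl group and is joined to N9 by a double bond. N6 is joined to N9 by a single bond.

What does the alkyne bring? C4 and C8 are joined by a triple bond, and each bears a methyl group. The two carbons carry the same group, so as drawn only their labels tell them apart.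

Which bonds change? Two bonds form: N1-C4 links one end of the nitrogen chain to C4, and N6-C8 links the other end to C8. N1-N9 drops to a single bond. C4-C8 drops to a double bond. No bond breaks as drawn, and the link between N6 and N9 is drawn single on both sides of the arrow.

What shape do the reacting atoms take at the saddle point? There N1, N9, N6, C8 and C4 form a ring of five atoms.

What is new in the product? The new bonds close a ring in which three nitrogen atoms stand in a row and two carbon atoms share a double bond. Each ring atom keeps the group it brought, and the formal charges of the azimine are gone.

B3LYP-D3(BJ)/def2-SVP, gas phase, for energies, geometries and harmonic frequencies alike; in this class two molecules meet at the saddle point, and both barriers count from the separated molecules. Added here is the change in zero-point energy, the energy that a molecule's vibrations keep even at absolute zero. 9.7 kcal/mol in electronic energy, 11.3 kcal/mol with zero-point energy: a correction of +1.6 kcal/mol. Four in five of 338 counted reactions of the class show a correction from +0.7 kcal/mol to +1.3 kcal/mol, median +1.0 kcal/mol. A margin of 0.3 kcal/mol around the electronic barrier plus 1.0 kcal/mol took in at least four in five of these reactions: keep it for a further reaction. For this reaction the sum is 10.7 kcal/mol, the computed barrier 11.3 kcal/mol: a gap of 0.6 kcal/mol, outside the margin. This step's electronic barrier is better taken from ωB97M-V/def2-TZVP, which on the same geometries gives 16.7 kcal/mol.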